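On seeing `COC[NH2+:1][BH3-:3].C1CC1[CH:5]=[O:8]>>COC[NH:1][BH2:3].C1CC1[CH2:5][OH:8]`, the forecaster pictured one cyclic arrangement through B3, H3, C5, O8, H1 and N1. The step drawn here, read from left to right, is a transfer of two hydrogens from an amine borane to a carbonyl group. Partner A is `[BH3-:3][NH2+:1]COC`, which bears N1, B3, H1 and H3, and partner B is `[O:8]=[CH:5]C1CC1`, which bears C5 and O8. In partner A, N1 bears H1, a second hydrogen, the methoxymethyl group and B3, while B3 bears H3 and two further hydrogens. N1 is drawn with a formal positive charge and B3 with a formal negative charge. In partner B, C5 bears O8 through a double bond, one hydrogen and a three-membered carbon ring. The bonds H1-N1 and B3-H3 break, H1-O8 and H3-C5 form, and C5-O8 drops to a single bond.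

The forecaster reasoned that H3 would move as a hydride to the electrophilic C5. It reasoned that H1 would move as a proton to O8 as that atom took on negative charge. The two transfers should reinforce each other: the incoming proton would stabilise the developing alkoxide, and the electron-poor boron would stabilise the developing amine lone pair. The forecaster thought that the methoxymethyl group would withdraw electrons mildly through its oxygen. That should make H1 a little more acidic and help the proton transfer, while it should slightly weaken the hydridic character on boron. The cyclopropyl ring was expected to donate some electron density into the carbonyl group and make C5 a little less electrophilic, which should raise the barrier modestly. The forecaster judged the height of the barrier from these effects. In the geometry, H3 was expected to sit roughly midway between B3 and C5, with B3-H3 stretched and H3-C5 still long. Weighing both transfers, the forecaster concluded that the transition state would be central.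

For the calculation, energies are given in electronic energy with zero-point energy at ωB97M-V/def2-TZVP//B3LYP-D3(BJ)/def2-SVP in the gas phase and a barrier is counted from the complex of the two partners, unless something else is named. The saddle point carries a single imaginary frequency of 804i cm-1, and the path has a single stage. The calculation arrives at a barrier of 16.7 kcal/mol at ωB97M-V/def2-TZVP//B3LYP-D3(BJ)/def2-SVP in the gas phase, in electronic energy with zero-point energy, above the complex of the two partners. The blind forecast of 23.0 kcal/mol for the barrier in electronic energy with zero-point energy above the complex of the two partners at ωB97M-V/def2-TZVP//B3LYP-D3(BJ)/def2-SVP in the gas phase came out 6.3 kcal/mol too high. Across the whole step comes a -11.2 kcal/mol reaction energy at ωB97M-V/def2-TZVP//B3LYP-D3(BJ)/def2-SVP in the gas phase, in electronic energy with zero-point energy, between the minima at the two ends of the path. Reaching the saddle point takes 23.1 kcal/mol of electronic energy to distort partner A into its transition-state shape at B3LYP-D3(BJ)/def2-SVP in the gas phase. The other molecule needs 17.6 kcal/mol of electronic energy to distort partner B into its transition-state shape at B3LYP-D3(BJ)/def2-SVP in the gas phase. Against these stands an electronic interaction energy of -39.2 kcal/mol between the two distorted partners at the transition state at B3LYP-D3(BJ)/def2-SVP in the gas phase. On the frontier orbitals, the gap from the HOMO of partner A to the LUMO of partner B at B3LYP-D3(BJ)/def2-SVP, 6.8 eV, is smaller than the gap from the HOMO of partner B to the LUMO of partner A at B3LYP-D3(BJ)/def2-SVP, 7.3 eV.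

The geometry comes next. The hydrogen H3 starts with a B3-H3 distance of 1.23 Å at the reactant end of the path, and the saddle point has a B3-H3 distance of 1.38 Å at the transition state. The forecast of 1.38 Å for B3-H3 came out exactly right, which counts as a hit. At the carbon end of the same hydrogen, the path finishes with an H3-C5 distance of 1.11 Å at the product end of the path, and the saddle point has an H3-C5 distance of 1.36 Å at the transition state. The forecast of 1.45 Å for H3-C5 came out 0.09 Å too long, which counts as a hit. The other hydrogen starts with an H1-N1 distance of 1.03 Å at the reactant end of the path. At the saddle point it shows an H1-N1 distance of 1.17 Å at the transition state and an H1-O8 distance of 1.33 Å.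

For the electronic structure, by bond order is meant the Wiberg bond order in the IAO basis, by charge the IAO charge, at B3LYP-D3(BJ)/def2-SVP. The carbon C5 carries a charge of 0.28 e on C5 at the reactant end of the path and then a charge of 0.18 e on C5 at the transition state. The oxygen O8 carries a charge of -0.41 e on O8 at the reactant end of the path and then a charge of -0.55 e on O8 at the transition state. The boron B3 carries a charge of -0.37 e on B3 at the reactant end of the path and then a charge of -0.17 e on B3 at the transition state. Among the forming bonds, the bond order of H3-C5 at the transition state, 0.45, is larger than that of H1-O8, 0.32. Among the breaking bonds, the bond order of H1-N1 at the transition state, 0.57, is larger than that of B3-H3, 0.49. The two bonds between heavy atoms show a bond order of 1.33 for C5-O8 at the transition state and a bond order of 0.92 for B3-N1. Around H3, B3-H3 stands at 50% of its change in bond order, and H3-C5 stands at 48% of its change in bond order. Around H1, H1-N1 stands at 31% of its change in bond order, and H1-O8 stands at 31% of its change in bond order. The four forming and breaking bonds have made 40% of their change in bond order on average. The blind forecast that the transition state would be central does not hold: this is an early transition state.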